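`c1ccc([NH2+:1][BH3-:4])cc1.C[C:6](C(F)(F)F)=[O:8]`

A phenyl ring sits on N1 and a trifluoromethyl group on C6 in the reaction as drawn: `c1ccc([NH2+:1][BH3-:4])cc1.C[C:6](C(F)(F)F)=[O:8]>>c1ccc([NH:1][BH2:4])cc1.C[C@H:6](C(F)(F)F)[OH:8]`. The step drawn here, read from left to right, is a transfer of two hydrogens from an amine borane to a carbonyl group. The amine borane `[BH3-:4][NH2+:1]c1ccccc1` has a single bond between nitrogen and boron. N1 carries the phenyl ring, H1 and one unnamed hydrogen besides B4, and it bears a formal positive charge. B4 carries H4 and two unnamed hydrogens, and it bears a formal negative charge. In `C[C:6](=[O:8])C(F)(F)F` the carbonyl carbon C6 is bound to a methyl group and to the trifluoromethyl group, and it is doubly bound to O8, which carries no hydrogen. The two hydrogens that change partners sit on neighbouring atoms of the amine borane, H1 on nitrogen and H4 on boron, and they end up on the two atoms of the carbonyl group. Two bonds break, H1-N1 and B4-H4, and two form, H1-O8 and H4-C6. C6-O8 drops to a single bond. The phenyl ring, the methyl group, the trifluoromethyl group and the three unnamed hydrogens stay on the atoms that hold them. In `C[C@@H:6]([OH:8])C(F)(F)F` C6 is a stereocentre with four different groups, drawn as one enantiomer, and O8 is now a hydroxyl oxygen. In `[BH2:4][NH:1]c1ccccc1` N1 bears one hydrogen, B4 bears two, and neither atom carries a formal charge. Both barriers are electronic energies in the gas phase, counted from the complex of the two partners, on geometries from B3LYP-D3(BJ)/def2-SVP. The two molecules first bind to a complex that lies 10.1 kcal/mol below them at M06-2X/def2-TZVP; the saddle point lies above that complex and 0.9 kcal/mol below the separated molecules: hence the barriers here count from the complex. 9.2 kcal/mol at M06-2X/def2-TZVP, 10.7 kcal/mol at ωB97M-V/def2-TZVP: this step's barrier moves by +1.5 kcal/mol between the two. In its class, 155 steps computed alike, the same change comes to +2.3 kcal/mol in the median and to between +1.7 kcal/mol and +2.9 kcal/mol in eight of ten: this step lies under the lower end of that span. For a next step of this class computed alike: add the class's median to the barrier at M06-2X/def2-TZVP and allow for 0.6 kcal/mol: in eight of ten or more of these steps the sum lay that near the barrier at ωB97M-V/def2-TZVP. For this step the sum did not come within the allowance: 11.5 kcal/mol, 0.8 kcal/mol from its barrier at ωB97M-V/def2-TZVP; taken as it is, the barrier at M06-2X/def2-TZVP misses that at ωB97M-V/def2-TZVP by 1.5 kcal/mol; this step is one of the 155 steps counted.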